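`CCOC(=O)[C:2]1=[N:4][C@@H:3](C)[CH2:1]1`

I read the drawn structures. Each reactant is a four-membered ring. C1, C2, N4 and C3 make up that ring, with a double bond between C2 and N4. C3 carries a methyl group in both reactants. C1 carries only hydrogens. C2 carries the group that varies: ethoxycarbonyl in `CCOC(=O)[C:2]1=[N:4][C@@H:3](C)[CH2:1]1`, cyanomethyl in `C[C@@H:3]1[CH2:1][C:2](CC#N)=[N:4]1`. The ester group is bonded directly to C2. The cyano group stands one methylene away from C2. Nothing else differs, except that C3 is drawn with opposite configurations in the two reactants, which has no effect on the energies.

Now the bonds. C1-C3 breaks. C1-C2 rises to a double bond. N4-C3 rises to a double bond. C2-N4 drops to a single bond. The varied group sits on a reacting atom, then, and C2 is bonded to C1, one end of the breaking bond.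

The forecaster reasoned that the saturated spacer would cut off conjugation to the cyano group. It thought that group could act only inductively. The forecaster pictured the ester carbonyl lying in plane with the forming double bond. Electrons of the stretching bond should spread into that carbonyl. Part of this conjugation would already exist in the reactant, but the forecaster judged that the transition state would gain more from it. The forecaster expected the ethoxycarbonyl member to have the lower barrier and put a figure on the gap.

The level is ωB97M-V/def2-TZVP//B3LYP-D3(BJ)/def2-SVP in the gas phase and the energies are given in electronic energy, unless something else is named; a barrier is counted from the reactant at its lowest located minimum. The blind forecast that the ethoxycarbonyl member would have the lower barrier holds: the barrier in electronic energy above the reactant at its lowest located minimum at ωB97M-V/def2-TZVP//B3LYP-D3(BJ)/def2-SVP in the gas phase for the ethoxycarbonyl member, 40.8 kcal/mol, is lower than that for the cyanomethyl member, 42.0 kcal/mol. Now the size of the gap. The blind forecast of 2.5 kcal/mol for the gap by which the ethoxycarbonyl member would lie below the other, both barriers taken in electronic energy above the reactant at its lowest located minimum at ωB97M-V/def2-TZVP//B3LYP-D3(BJ)/def2-SVP in the gas phase, came out 1.3 kcal/mol too large, which counts as a hit. Between the two members, the barrier in electronic energy above the reactant at its lowest located minimum at ωB97M-V/def2-TZVP//B3LYP-D3(BJ)/def2-SVP in the gas phase of the ethoxycarbonyl member lies 1.2 kcal/mol below that of the cyanomethyl member.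

I turn to the transition states. The bond to ask about is the breaking one, C1-C3. The bond orders are of Wiberg's kind, in the IAO basis, at B3LYP-D3(BJ)/def2-SVP. In the optimised structures, the share of its change in bond order that C1-C3 has made at the transition state of the cyanomethyl member, 46%, and that at the transition state of the ethoxycarbonyl member, 46%, are about the same. Where do the two saddle points stand on the path? In the calculation, the transition state is central in both members.

Now the end of the step. Each ring opens to a chain: `C=C(/N=C\C)C(=O)OCC` from the ester, `C=C(CC#N)/N=C\C` from the nitrile. For the computed step as a whole, the reaction energy in electronic energy between the separate, relaxed molecules of the two sides at ωB97M-V/def2-TZVP//B3LYP-D3(BJ)/def2-SVP in the gas phase for the ethoxycarbonyl member, -3.9 kcal/mol, is lower than that for the cyanomethyl member, -1.9 kcal/mol.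

One thing remains for me to check: the same pair of barriers at the level of the geometries. Computed once more, the barrier in electronic energy above the reactant at its lowest located minimum at B3LYP-D3(BJ)/def2-SVP in the gas phase for the cyanomethyl member, 38.5 kcal/mol, is higher than that for the ethoxycarbonyl member, 37.3 kcal/mol.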